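`c1ccc([C:3]([CH:7]=[CH2:2])=[CH2:1])cc1.O=[N+]([O-])[C:5]#[C:8]C(F)(F)F>>O=[N+]([O-])[C:5]1=[C:8](C(F)(F)F)[CH2:1][C:3](c2ccccc2)=[CH:7][CH2:2]1`

`C[C:3]([CH:7]=[CH2:2])=[CH2:1].O=[N+]([O-])[C:5]#[C:8]C(F)(F)F>>C[C:3]1=[CH:7][CH2:2][C:5]([N+](=O)[O-])=[C:8](C(F)(F)F)[CH2:1]1`

Each of the two reactions drawn here, read from left to right, is a Diels-Alder reaction with an alkyne as the dienophile.

Same in both, the phenyl member and the methyl member: the alkyne partner, with its triple bond C5-C8, a nitro group on C5 and a trifluoromethyl group on C8; and a four-carbon diene chain running C1, C3, C7, C2, with double bonds C3-C1 and C2-C7 joined through the single bond C7-C3. C1 and C2 are the methylene ends of the chain, and C7 carries one hydrogen. Two bonds form, C2-C5 and C1-C8, so C2 ends up on the nitro-bearing carbon and C1 on the trifluoromethyl-bearing carbon. Nothing is drawn as breaking. The rest is a change of drawn bond order: C3-C1 drops to a single bond, C2-C7 drops to a single bond, C7-C3 rises to a double bond, and C5-C8 drops to a double bond.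

The one thing changed is the group on C3: phenyl in the phenyl member, methyl in the methyl member. C3 is an inner carbon of the diene chain and forms no new bond itself. It is directly bonded to C1, so the group stands next to an atom that gains a bond, on the end of the chain that joins C8. Each product is a six-membered carbon ring, in ring order C5, C8, C1, C3, C7, C2, with methylene groups at C1 and C2. The nitro, trifluoromethyl and varied groups stay on their original carbons.

Gaps of 1.0 kcal/mol or less are left uncalled; the zero of both barriers is the separated molecules; the barriers are given in electronic energy, in the gas phase; the energies at both levels rest on the geometries optimised at B3LYP-D3(BJ)/def2-SVP.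

At M06-2X/def2-TZVP one finds a barrier of 6.3 kcal/mol for the phenyl member and of 7.6 kcal/mol for the methyl member; between the two lies a gap of 1.3 kcal/mol, the phenyl member being the lower.

For the phenyl member the barrier at ωB97M-V/def2-TZVP is 6.6 kcal/mol, for the methyl member it is 8.0 kcal/mol: the two lie 1.4 kcal/mol apart, and the phenyl member has the lower barrier.

The change from M06-2X/def2-TZVP to ωB97M-V/def2-TZVP moves the phenyl member's barrier by +0.3 kcal/mol and the methyl member's by +0.4 kcal/mol; the gap between the two, counted as the methyl member's barrier less the phenyl member's, changes from +1.3 kcal/mol to +1.4 kcal/mol, by 0.1 kcal/mol.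

Taking the counted pairs of the class together, 248 pairs of 278 reactions, a barrier's move has a median size of 0.4 kcal/mol, a gap's move one of 0.2 kcal/mol, and eight of ten gaps move by no more than 0.4 kcal/mol; 150 of the pairs have a gap that is called at M06-2X/def2-TZVP: at ωB97M-V/def2-TZVP the order is kept in 142 of these, turned round in none and too close to call in 8; this pair is among those counted.

If a further pair of this class is in question, the gap at ωB97M-V/def2-TZVP is estimated as the gap at M06-2X/def2-TZVP, plus or minus 0.4 kcal/mol in eight cases of ten; a single barrier is another matter: its median move, 0.4 kcal/mol, is at least twice the gap's, 0.2 kcal/mol; these numbers are on the change of level alone, not on how true either level is.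

With 0.1 kcal/mol, the move of this pair's gap lies within the allowance of 0.4 kcal/mol; and the order stands: the lower barrier is the phenyl member's at M06-2X/def2-TZVP and at ωB97M-V/def2-TZVP.

How often such an estimate holds was counted on some computed cases of the class; for further cases it may hold less often.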